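`CC(C)(C)/[CH:9]=[N+:7](/C)[O-:4].O=[N+]([O-])[CH:6]=[CH2:1]`

Question: how high is the barrier of this step, and how does the quoted figure depend on the kind of energy?

C9 carries a tert-butyl group and a hydrogen, and it is double-bonded to N7, which bears a methyl group and the negatively charged O4. C6 carries a nitro group and is double-bonded to C1, a methylene end. The step as drawn is `CC(C)(C)/[CH:9]=[N+:7](/C)[O-:4].O=[N+]([O-])[CH:6]=[CH2:1]>>CC(C)(C)[C@@H:9]1[N:7](C)[O:4][C@H:6]([N+](=O)[O-])[CH2:1]1`.

As drawn, from left to right, this step is a 1,3-dipolar cycloaddition of a nitrone to an alkene.

Two bonds form, C9-C1 and O4-C6. C9-N7 drops to a single bond, and so does C1-C6. The product ring holds five atoms: C9, N7, O4, C6 and C1.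

The forecaster reasoned that the nitro group should make the alkene electron-poor. It reasoned that the orbital gap between the partners should be small, so the step should be eased. The tert-butyl group on C9 was expected to raise the barrier somewhat. The forecaster argued that a stabilised starting complex should add to the apparent barrier. The forecaster reasoned that turning two pi bonds into two sigma bonds should make the step clearly downhill. It thought that the weak nitrogen-oxygen bond in the ring should temper this.

A convention comes first: unless something else is named, an energy here is an electronic energy at ωB97M-V/def2-TZVP on geometries from B3LYP-D3(BJ)/def2-SVP in the gas phase and a barrier is counted from the complex of the two partners. The calculation gives a 22.2 kcal/mol barrier at ωB97M-V/def2-TZVP//B3LYP-D3(BJ)/def2-SVP in the gas phase, in electronic energy, above the complex of the two partners. The blind forecast of 11.0 kcal/mol for the barrier in electronic energy above the complex of the two partners at ωB97M-V/def2-TZVP//B3LYP-D3(BJ)/def2-SVP in the gas phase turned out 11.2 kcal/mol too low.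

The answer now goes through the kinds of energy in turn. With zero-point energy included, the saddle point has a 22.8 kcal/mol barrier at ωB97M-V/def2-TZVP//B3LYP-D3(BJ)/def2-SVP in the gas phase, in electronic energy with zero-point energy, above the complex of the two partners.

The enthalpy of activation is the difference in enthalpy between the saddle point and its starting point, taking in the vibrational and thermal energy of each at constant pressure. For this quantity the step has a 21.6 kcal/mol barrier at ωB97M-V/def2-TZVP//B3LYP-D3(BJ)/def2-SVP in the gas phase, in enthalpy, above the complex of the two partners.

Free energy comes next, and the harmonic treatment yields a 25.5 kcal/mol barrier at ωB97M-V/def2-TZVP//B3LYP-D3(BJ)/def2-SVP in the gas phase, in free energy (harmonic, 1 atm), above the complex of the two partners. Treating the low modes after Grimme yields a 24.4 kcal/mol barrier at ωB97M-V/def2-TZVP//B3LYP-D3(BJ)/def2-SVP in the gas phase, in free energy (low modes after Grimme, 1 atm), above the complex of the two partners.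

The standard state is the remaining choice. The harmonic treatment then has a 25.5 kcal/mol barrier at ωB97M-V/def2-TZVP//B3LYP-D3(BJ)/def2-SVP in the gas phase, in free energy (harmonic, 1 M), above the complex of the two partners. The treatment of low modes after Grimme then has a 24.4 kcal/mol barrier at ωB97M-V/def2-TZVP//B3LYP-D3(BJ)/def2-SVP in the gas phase, in free energy (low modes after Grimme, 1 M), above the complex of the two partners.

The path ends in the ring `C[N:7]1[O:4][C@H:6]([N+](=O)[O-])[CH2:1][C@@H:9]1C(C)(C)C`, which keeps the nitro group on C6 and the tert-butyl group on C9.

The step shows a -22.0 kcal/mol reaction energy at B3LYP-D3(BJ)/def2-SVP in the gas phase, in electronic energy, between the minima at the two ends of the path. It also shows a -28.8 kcal/mol reaction energy at ωB97M-V/def2-TZVP//B3LYP-D3(BJ)/def2-SVP in the gas phase, in electronic energy, between the minima at the two ends of the path. The blind forecast of -28.0 kcal/mol for the reaction energy in electronic energy between the minima at the two ends of the path at ωB97M-V/def2-TZVP//B3LYP-D3(BJ)/def2-SVP in the gas phase turned out 0.8 kcal/mol too high, which counts as a hit.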